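Look at the left side of `Br[C:6]1=[CH:1]CCC1.CC(C)[C:10](=[O:4])[O:8][OH:7]>>Br[C@:6]12CCC[C@H:1]1[O:7]2.CC(C)[C:10]([OH:4])=[O:8]` before anything else. The bromine sits on C6, one end of the ring double bond, and C1 at the other end carries a hydrogen. Each of these two carbons also has a ring methylene group next to it, and the ring has five members as drawn. In the peracid, an isopropyl group stands on the carbonyl carbon C10, and the chain runs from C10 through O8 to O7, which holds H7.

Now read across to the right side. O7 ends up bonded to both C6 and C1, so a three-membered ring closes onto the five-membered ring, and the bromine stays on C6. C6-O7 forms, C1-O7 forms, and C6-C1 drops to a single bond. O7-O8 breaks and O7-H7 breaks. H7 ends up on O4, where H7-O4 is a new bond. O8-C10 rises to a double bond, and C10-O4 drops to a single bond, which leaves the carboxylic acid on the right, still carrying its isopropyl group.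

The step drawn here, read from left to right, is an epoxidation of an alkene by a peracid (the Prilezhaev reaction).

The saddle point and the minima on both sides were optimised at B3LYP-D3(BJ)/def2-SVP. Every other level here is a single point on those geometries. I read a computed barrier the way I read a yield: it comes with its conditions attached. So there are three plain questions. How high is the saddle point between the two sides? How much energy separates the two sides? And how far does each answer depend on the level of theory?

Unless something else is named, an energy here is an electronic energy at B3LYP-D3(BJ)/def2-SVP in the gas phase and a barrier is counted from the separated molecules.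

The geometry's own level is the place to begin, and it puts the saddle point at a barrier of 10.7 kcal/mol in electronic energy above the separated molecules at B3LYP-D3(BJ)/def2-SVP in the gas phase. Across the step the calculation finds a -50.8 kcal/mol reaction energy in electronic energy between the separate, relaxed molecules of the two sides at B3LYP-D3(BJ)/def2-SVP in the gas phase.

The next single point brings a barrier of 16.8 kcal/mol in electronic energy above the separated molecules at PBE0-D3(BJ)/def2-TZVP//B3LYP-D3(BJ)/def2-SVP in the gas phase. For the two sides of the step it gives a -52.5 kcal/mol reaction energy in electronic energy between the separate, relaxed molecules of the two sides at PBE0-D3(BJ)/def2-TZVP//B3LYP-D3(BJ)/def2-SVP in the gas phase. In electronic energy in the gas phase, the change from B3LYP-D3(BJ)/def2-SVP to PBE0-D3(BJ)/def2-TZVP//B3LYP-D3(BJ)/def2-SVP raises the barrier, counted from the separated molecules, by 6.1 kcal/mol.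

The remaining single point carries a barrier of 24.1 kcal/mol in electronic energy above the separated molecules at ωB97M-V/def2-TZVP//B3LYP-D3(BJ)/def2-SVP in the gas phase. Between the two sides of the step it puts a -52.7 kcal/mol reaction energy in electronic energy between the separate, relaxed molecules of the two sides at ωB97M-V/def2-TZVP//B3LYP-D3(BJ)/def2-SVP in the gas phase. In electronic energy in the gas phase, the change from B3LYP-D3(BJ)/def2-SVP to ωB97M-V/def2-TZVP//B3LYP-D3(BJ)/def2-SVP raises the barrier, counted from the separated molecules, by 13.4 kcal/mol.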